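I start with what is drawn. One molecule is `C[O:8][C:2]#N`. Its carbon C2 carries a triple bond to nitrogen and a single bond to O8, and O8 bears a methyl group. The other molecule is `C/[CH:3]=[CH:1]/O`. C1 carries the hydroxyl group, C3 carries a methyl group, and a double bond joins the two. The product is `C[O:8][CH:1](O)[CH:3](C)[C:2]#N`.

Now I list the bonds. C2-C3 forms. O8-C1 forms. O8-C2 breaks. C1-C3 drops to a single bond. The atoms C2, C3, C1 and O8 make a ring of four atoms at the transition state. The cyano group ends up on C3, and the methoxy group ends up on C1 next to the hydroxyl group.

What would one expect from the structures alone? The forecaster reasoned that C3 would attack C2 as a nucleophile. It reasoned that C1 would then take on positive character, supported by its hydroxyl group. That positive character should pull O8 across from C2 to C1. The forecaster expected C2-C3 to change before O8-C1, since the attack should create the pull on the oxygen. It expected a strongly asynchronous path in two stages through a single transition state, with a zwitterion-like region on the way. The forecaster pictured the transition state as central along the path. A four-centre shift should be poorly aligned, and the forecaster thought that the gas phase would do nothing for the charge separation. It expected the hydroxyl group and the nitrogen to spread the developing charges, so that the barrier should still be high but not extreme.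

Now I walk the path. Two conventions before anything else. For the bonds, bond orders are Wiberg bond orders in the IAO basis. For the energies, the level is B3LYP-D3(BJ)/def2-SVP in the gas phase and the energies are given in electronic energy, unless something else is named; a barrier is counted from the complex of the two partners.

I look near the middle, at the three bonds of the ring that form or break. There, 49% into the stretch of the path in which the bonds change, the electronic energy at B3LYP-D3(BJ)/def2-SVP in the gas phase stands at 39.5 kcal/mol above the complex of the two partners; C2-C3 is 1.61 Å long (bond order 0.77), O8-C1 is 2.05 Å long (0.28), O8-C2 is 1.49 Å long (0.76). Where is the saddle point relative to this? The calculation says that the transition state lies at 54% of the stretch of the path in which the bonds change. On its position: the blind forecast that the transition state would be central holds: judged by how far the bond changes have come, the transition state is central.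

How high is the top? The calculation gives a barrier of 40.0 kcal/mol in electronic energy above the complex of the two partners at B3LYP-D3(BJ)/def2-SVP in the gas phase. A second level on the same geometry gives a barrier of 42.9 kcal/mol in electronic energy above the complex of the two partners at ωB97M-V/def2-TZVP//B3LYP-D3(BJ)/def2-SVP in the gas phase. On the height: the blind forecast of 38.0 kcal/mol for the barrier in electronic energy above the complex of the two partners at B3LYP-D3(BJ)/def2-SVP in the gas phase came out 2.0 kcal/mol too low, which counts as a hit.

Next question: which bond moves when? I check the carbon-carbon bond against the oxygen's new bond. In the calculation, C2-C3 is half changed at 29% of the stretch of the path in which the bonds change, and O8-C1 is half changed at 62% of that stretch. On the sequence: the blind forecast that C2-C3 would change before O8-C1 along the path holds: along the path O8-C1 lags behind C2-C3. I also check the bond that has to go: along the path C2-C3 changes before O8-C2.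

Does the path pause on the way? On its shape: the blind forecast that the path would run in two stages does not hold: the path runs in one stage.

I finish at the product end and look at where O8 stands between its two carbons. There, 98% into the stretch of the path in which the bonds change, the electronic energy at B3LYP-D3(BJ)/def2-SVP in the gas phase stands at 0.9 kcal/mol above the complex of the two partners; C2-C3 is 1.47 Å long (bond order 1.02), O8-C1 is 1.46 Å long (0.90), O8-C2 is 2.08 Å long (0.09).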